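The forecaster's first thought went to the azido group in the drawn step, `CC(C)(C)c1c[n:6][c:1]([N:8]=[N+:7]=[N-:5])cn1>>CC(C)(C)c1c[n:6]2[c:1](cn1)[n:8][n:7][n:5]2`. The forecaster pictured N5 swinging toward the ring nitrogen N6 to close a new ring. As drawn, from left to right, this step is an azide-tetrazole ring closure.

The azido group stands on C1, N6 is a ring atom bonded to C1, and N5 is the far end of the azide chain, bonded to N7. The reactant has one six-membered ring with two nitrogens in it. The product has that ring fused to a five-membered ring of four nitrogens and one carbon.

The forecaster argued that the lone pair on N6 would be the attacking partner and N5 the receiving one. The azido group would have to bend out of its nearly linear arrangement and rotate until N5 lay over N6, at some cost before bonding began. The forecaster reasoned that the ring would give up a share of its delocalization as well. It also reasoned that the second ring nitrogen would pull electron density away and that this should raise the barrier somewhat. The tert-butyl group was thought to be a weak donor that would slightly offset this effect. The forecaster judged the barrier from these features and committed to one figure for it. For the forming bond, the forecaster inferred a distance at the transition state from how ring closures of this kind should look. The forecaster concluded from that distance that the transition state would be central.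

The calculation starts from the path itself. The path runs in one stage. The saddle point has a single imaginary frequency of 283i cm-1.

Energies come next. Energies are given in electronic energy at ωB97M-V/def2-TZVP//B3LYP-D3(BJ)/def2-SVP in the gas phase, unless something else is named, and a barrier is counted from the reactant at its lowest located minimum. How strongly the surrounding medium moves the climb is the first question. Going from the gas phase to the SMD (solvation model based on density) continuum model of toluene at B3LYP-D3(BJ)/def2-SVP, in electronic energy, lowers the barrier, counted from the reactant at its lowest located minimum, by 1.4 kcal/mol, and going from the gas phase to the SMD (solvation model based on density) continuum model of acetonitrile at B3LYP-D3(BJ)/def2-SVP, in electronic energy, lowers the barrier, counted from the reactant at its lowest located minimum, by 2.2 kcal/mol. For the height of the climb across functionals and basis sets, keeping the structures of the saddle point and of the minima on both sides as B3LYP-D3(BJ)/def2-SVP gave them, the barrier in electronic energy above the reactant at its lowest located minimum in the gas phase is 21.2 kcal/mol at B3LYP-D3(BJ)/def2-SVP, 18.7 kcal/mol at B3LYP/6-31G(d), 23.0 kcal/mol at M06-2X/6-311+G(d,p), 21.5 kcal/mol at M06-2X/6-31G(d) and 20.6 kcal/mol at ωB97M-V/def2-TZVP. The blind forecast of 24.0 kcal/mol for the barrier in electronic energy above the reactant at its lowest located minimum at ωB97M-V/def2-TZVP//B3LYP-D3(BJ)/def2-SVP in the gas phase was 3.4 kcal/mol too high. The balance of the whole step is a reaction energy in electronic energy between the separate, relaxed molecules of the two sides at ωB97M-V/def2-TZVP//B3LYP-D3(BJ)/def2-SVP in the gas phase that comes to -4.2 kcal/mol.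

The geometry of the new bond is the next question. The forming bond comes out with an N6-N5 distance of 1.34 Å at the product end of the path and an N6-N5 distance of 1.95 Å at the transition state. The forecast of 1.95 Å for N6-N5 was exactly right, which counts as a hit.

What remains is the electronic side of the saddle point. Bond orders are Wiberg bond orders in the IAO basis and charges are IAO charges, at B3LYP-D3(BJ)/def2-SVP. The ring nitrogen and the terminal nitrogen start with -0.29 e on N6 at the reactant end of the path and -0.13 e on N5. The same two atoms then carry -0.16 e on N6 at the transition state and -0.07 e on N5. Bond by bond, the calculation has N6-N5 with a bond order of 0.48, C1-N8 with a bond order of 1.20 and N7-N5 with a bond order of 2.08. N6-N5 has covered 38% of the way to its product bond order. The blind forecast that the transition state would be central does not hold: the saddle point is early.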